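The forecaster could see the two drawn structures, the list of bonds that change, and the level and medium that were asked for; no energy, length or bond order was in view. The reactant `C/[CH:3]=[C:1](/C)[CH:5](O)[CH:6]=O` carries a formyl group, with C6 as its carbon, on C5. C5 also bears the hydroxyl group and is joined to C1, and C1 is doubly bonded to C3. In the product `C[CH:3]([CH:6]=O)/[C:1](C)=[CH:5]\O` the formyl group stands on C3. C5-C6 breaks and C6-C3 forms. C1-C3 drops to a single bond, and C5-C1 rises to a double bond. The formyl carbon is thus carried from one end of a chain of three carbon atoms to the other, and the reacting atoms C6, C5, C1 and C3 form a ring of four atoms at the transition state.

The forecaster reasoned that a carbon shift of this kind across an allyl unit should be hard to reach. It thought that a carbonyl carbon could interact with both ends of the chain at once. The forecaster argued that the hydroxyl group on C5 would help the breaking bond and that the two methyl groups would assist the forming one. Even so, the forecaster pictured a bridged transition state in which both bonds to C6 would be long and weak, and it expected the barrier to be high. The forecaster judged that the two ends of the path should be roughly alike in energy, so it expected the transition state to sit near the middle of the path. The breaking bond was expected to be a little shorter than the forming one.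

The geometry of the saddle point comes before any energy. The optimised structure has C6-C3 at 2.05 Å at the transition state, against C6-C3 at 1.51 Å at the product end of the path. On this new bond, the blind forecast of 2.25 Å for C6-C3 at the transition state was 0.20 Å too long. The bond that is given up starts as C5-C6 at 1.52 Å at the reactant end of the path, and the saddle point shows C5-C6 at 1.99 Å at the transition state. The forecast of 2.15 Å for C5-C6 was 0.16 Å too long.

The next question is how much bonding C6 keeps to each end of the chain. In the following, by bond order is meant the Wiberg bond order in the IAO basis, by charge the IAO charge, at B3LYP-D3(BJ)/def2-SVP. The calculation finds C6-C3 with a bond order of 0.44 at the transition state and C5-C6 with a bond order of 0.44. Along the carbon chain stand C5-C1 with a bond order of 1.16 and C1-C3 with a bond order of 1.22. Counted as progress, on average the two forming and breaking bonds stand at 50% of their change in bond order. As to where the saddle point lies on the path, the blind forecast that the transition state would be central holds: the saddle point is central.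

The height of the saddle point remains. For the energies, what follows is electronic energy at ωB97M-V/def2-TZVP on geometries from B3LYP-D3(BJ)/def2-SVP in the gas phase wherever nothing else is named, with each barrier counted from the minimum at the reactant end of the path. The formyl shift has a barrier of 52.5 kcal/mol in electronic energy above the minimum at the reactant end of the path at ωB97M-V/def2-TZVP//B3LYP-D3(BJ)/def2-SVP in the gas phase. Set against this value, the blind forecast of 40.0 kcal/mol for the barrier in electronic energy above the minimum at the reactant end of the path at ωB97M-V/def2-TZVP//B3LYP-D3(BJ)/def2-SVP in the gas phase was 12.5 kcal/mol too low.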